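`CC[C:3](C)([OH:8])[NH:1][C:9](C)=O`

Which of the bonds C9-O8, N1-C9 and C3-O8 has to be made, and which have to be broken, in `CC[C:3](C)([OH:8])[NH:1][C:9](C)=O>>C[C:9](=O)[OH:8].[H]/[N:1]=[C:3](\C)CC`? By its class are meant the steps of two public data sets, computed anew, that share its pattern of bonds formed, broken and changed in order between the same elements. Read the answer off the drawing: C9-O8 forms, while N1-C9 and C3-O8 break.

What is the reactant? You are looking at one neutral molecule, an amide whose nitrogen, N1, carries one hydrogen and two carbons. One of these carbons is C9, the carbonyl carbon of an acetyl group. C9 bears a methyl group and a doubly bonded oxygen, and that oxygen has no label: its double bond to C9 stands on both sides of the arrow. The other carbon on N1 is C3, a saturated carbon with four different groups on it: N1, the hydroxyl oxygen O8, a methyl group and an ethyl group. C3 therefore holds a nitrogen and an oxygen on one carbon.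

Where does O8 go? It leaves C3 for C9 and keeps its hydrogen. Notice that O8 and N1 each hold a bond to both carbons at some stage of the drawing, C3 and C9 being the two ends of the exchange. At the saddle point, the reacting atoms C3, N1, C9 and O8 form a ring of four atoms.

And what is new on the right? One molecule has become two, and neither carries a formal charge. C3-N1 rises to a double bond, giving an imine in which N1 bears one hydrogen. The other product is acetic acid, with O8 as its hydroxyl oxygen.

Barriers from the minimum at the reactant end of the path, in electronic energy, in the gas phase, on geometries optimised at B3LYP-D3(BJ)/def2-SVP. Between M06-2X/def2-TZVP and ωB97M-V/def2-TZVP this step's barrier moves by -3.6 kcal/mol: from 60.2 kcal/mol to 56.6 kcal/mol. The class's own record, 143 steps computed alike: a median move of -3.2 kcal/mol, eight of ten from -3.8 kcal/mol to -2.0 kcal/mol: this step lies inside that span. Add the class's median to a barrier at M06-2X/def2-TZVP: in eight of ten or more of these steps the sum lay within 1.2 kcal/mol of the barrier at ωB97M-V/def2-TZVP; on a next step of the class allow for as much. This step's own sum, 57.0 kcal/mol, misses its barrier at ωB97M-V/def2-TZVP by 0.4 kcal/mol: within the allowance; without the median added the miss is 3.6 kcal/mol; this step is one of the 143 steps counted.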